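Which bonds change in `C=[C:6]([N:3](C)N)[CH:9](O)[C:8]#N>>C=[C:6]=[CH:9]O.C[N:3](N)[C:8]#N`, in what sequence, where on the path does the transition state lie, and how high is the barrier?

Start with the groups on the reacting atoms. C9 carries a hydroxyl group, one hydrogen and the cyano group, whose carbon is C8. C6 is the neighbour of C9; it carries a methylene end through a double bond, and it also carries N3. N3 bears a methyl group and an amino group. On the right-hand side the cyano group stands on N3 in `C[N:3](N)[C:8]#N`, and the carbon skeleton remains as `C=[C:6]=[CH:9]O`. The methyl group and the amino group stay on N3, and the hydroxyl group stays on C9. Reading the two sides against each other, N3-C8 forms. C9-C8 breaks, and N3-C6 breaks. C9-C6 gains double-bond character. So one bond forms, two bonds break, and one bond rises to a double bond. At the transition state the reacting atoms N3, C6, C9 and C8 form a ring of four atoms. Throughout, bond orders are Wiberg bond orders in the IAO basis.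

From the structures the forecaster reasoned that the hydroxyl group on C9 and the nitrogen N3 on C6 would both push electron density toward C9 (a mistake for N3, whose lone pair donates toward the methylene end instead). The loosening of C9-C8 should then have a heterolytic flavour. The cyano group was expected to depart as a cyanide-like fragment, and the positive charge left on C9 was thought to spread over the oxygen and, mistakenly, through C6 onto N3; C6 would be the middle carbon of an allyl cation, so the charge could spread onto the methylene end but not onto N3. The forecaster argued that this supposed charge on N3 would draw the returning fragment back. N3-C6 should give way only once N3 had committed to C8. The forecaster concluded that C9-C8 would change first, well before N3-C8. The forecaster pictured a flat, ion-pair-like region behind a single transition state. The path would then run in two stages: departure of the cyano group, then its capture by nitrogen with collapse of the carbon skeleton. The transition state should sit late, since the leaving bond would by then be largely broken and the cationic character nearly developed. The height of the barrier was thought to depend on two costs: the rhombic arrangement of the four centres and the separation of charge.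

Now the path itself, from the reactant end onward. The level is B3LYP-D3(BJ)/def2-SVP in the gas phase and the energies are given in electronic energy, unless something else is named; a barrier is counted from the minimum at the reactant end of the path. What to look at on the climb is the gap between N3 and C8, along with the lengths of the two bonds that must break. In the calculation, at 25% of the stretch of the path in which the bonds change the electronic energy at B3LYP-D3(BJ)/def2-SVP in the gas phase is 38.0 kcal/mol above the minimum at the reactant end of the path, with N3-C8 at 1.92 Å (bond order 0.27), C9-C8 at 1.49 Å (0.97), N3-C6 at 1.46 Å (0.96).

Where does the transition state lie? The transition state comes at 69% of the stretch of the path in which the bonds change. The blind forecast that the transition state would be late does not hold: judged by how far the bond changes have come, the transition state is central.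

How high does the path stand at that saddle point? The calculation gives a 78.3 kcal/mol barrier in electronic energy above the minimum at the reactant end of the path at B3LYP-D3(BJ)/def2-SVP in the gas phase. Beside that value stands an 84.8 kcal/mol barrier in electronic energy above the minimum at the reactant end of the path at ωB97M-V/def2-TZVP//B3LYP-D3(BJ)/def2-SVP in the gas phase. For the height, the blind forecast of 41.0 kcal/mol for the barrier in electronic energy above the minimum at the reactant end of the path at B3LYP-D3(BJ)/def2-SVP in the gas phase came out 37.3 kcal/mol too low.

Next, look at the ring of four atoms at the saddle point: the new bond between N3 and C8 and the two bonds that must go. At 69% of the stretch of the path in which the bonds change the electronic energy at B3LYP-D3(BJ)/def2-SVP in the gas phase is 78.3 kcal/mol above the minimum at the reactant end of the path, with N3-C8 at 1.48 Å (bond order 0.87), C9-C8 at 1.70 Å (0.64), N3-C6 at 2.17 Å (0.32). The point at 69% of that stretch is not the path's end: its energy stands 53.9 kcal/mol above the minimum at the product end of the path. The calculation finds a reaction energy in electronic energy between the minima at the two ends of the path at B3LYP-D3(BJ)/def2-SVP in the gas phase that comes to 24.4 kcal/mol.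

Do the bonds change together or one after the other? N3-C8 reaches half of its change at 47% of the stretch of the path in which the bonds change. For the other two bonds, N3-C6 reaches half of its change at 60% of that stretch, and C9-C8 reaches half of its change at 76% of that stretch. Along the path C9-C8 lags behind N3-C6. Looking at the saddle point, N3-C8 is further along than C9-C8 at the transition state, and at the transition state, N3-C6 is further along than C9-C8. On the sequence of the two bonds at C8, the blind forecast that C9-C8 would change before N3-C8 along the path does not hold: along the path C9-C8 lags behind N3-C8. The forecast that the path would run in two stages does not hold: along the path the bonds change in one stage.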